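In the step `FC(F)(F)O[C@H:6]1[CH:3]=[CH:8][S:7]1>>FC(F)(F)O/[CH:6]=[CH:3]/[CH:8]=[S:7]`, the one substituent on the ring stands on a reacting atom: the oxygen of the trifluoromethoxy group is bonded to C6. As drawn, from left to right, this step is a four-electron ring opening of a 2H-thiete. The reactant is a four-membered ring of C6, C3, C8 and S7. C6 is its one saturated carbon and a stereocentre, bearing a hydrogen besides the trifluoromethoxy group, with S7 and C3 as its ring neighbours. C3 and C8 share the ring's double bond and carry one hydrogen each, and S7 is bonded to C8. The S7-C6 bond breaks, and the ring is lost with it. The C3-C6 bond rises to a double bond, the C8-C3 bond drops to a single bond, and the S7-C8 bond rises to a double bond. The product is an open chain with S7 as its terminal atom, and the trifluoromethoxy group and C8 stand trans across the new C3-C6 double bond as drawn. Both barriers count from the reactant at its lowest located minimum, at B3LYP-D3(BJ)/def2-SVP, with geometries and harmonic frequencies of that level, as an ideal gas at 298.15 K and 1 atm; in this class one molecule passes through the saddle point. Three terms lead from the electronic barrier to the free energy of activation: zero-point energy, thermal enthalpy, and minus the temperature times the entropy, each as a change. On this step a correction of -0.5 kcal/mol links the electronic barrier, 13.9 kcal/mol, to the barrier in free energy, 13.4 kcal/mol. Among 106 steps of this class the correction runs from -1.9 kcal/mol to -0.5 kcal/mol in four cases of five, with -1.2 kcal/mol as its median; the step told here lies at the upper end of that range. The class's lesson for a further step: electronic barrier less 1.2 kcal/mol for the barrier in free energy; a margin of 0.7 kcal/mol covered at least four in five counted steps. What the median correction gives here, 12.7 kcal/mol, misses the computed 13.4 kcal/mol by 0.7 kcal/mol: inside the margin.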